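The drawing `COC(=O)c1ccc([C:5]([C:9](C)=[CH2:3])=[N+:7]=[N-:1])cc1>>COC(=O)c1ccc([C:5]2=[C:9](C)[CH2:3][N:1]=[N:7]2)cc1` puts a para-(methoxycarbonyl)phenyl group and the alkenyl carbon C9 on the diazo carbon C5, and a methyl group and the terminal methylene carbon C3 on C9. The step drawn here, read from left to right, is a 1,5-electrocyclisation of a vinyldiazo compound to a 3H-pyrazole. The reactant's vinyldiazo unit is an open chain. C5 is doubly bonded to N7, which bears the formal positive charge, and N7 is doubly bonded to the terminal nitrogen N1, which bears the formal negative charge. C9 is joined to C3 by a carbon-carbon double bond and to C5 by a single bond. The five atoms C3, C9, C5, N7 and N1 thus form an unbranched sequence with a methylene carbon at one end and a nitrogen at the other. C3-N1 forms between these two ends. C3-C9 drops to a single bond, and C9-C5 rises to a double bond. The product is a neutral five-membered ring of three carbons and two nitrogens, with no formal charges. In it, C3 is a methylene group bound to N1, C9 carries the methyl group and a double bond to C5, and C5 carries the aryl group and a single bond to N7, which is doubly bonded to N1. The two barriers told here count from the reactant at its lowest located minimum; in this class one molecule passes through the saddle point; all at B3LYP-D3(BJ)/def2-SVP in the gas phase, the geometries and harmonic frequencies too. The zero-point energy is the vibrational energy left at absolute zero; the saddle point's share less the starting point's is added to the electronic barrier. This step has an electronic barrier of 24.0 kcal/mol; with zero-point energy it stands at 23.1 kcal/mol: a correction of -0.9 kcal/mol. 74 steps counted for the class: a median correction of -1.0 kcal/mol, four in five between -1.2 kcal/mol and -0.8 kcal/mol; this step's correction lies inside that range. A margin of 0.2 kcal/mol around the electronic barrier less 1.0 kcal/mol took in at least four in five of these steps: keep it for a further step. Applied here the rule yields 23.0 kcal/mol, the calculation 23.1 kcal/mol; that leaves 0.1 kcal/mol, which is inside the margin.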